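The forecaster could see the structures of the step, the bonds that change, and the level and medium of the calculation; it could see none of the calculation's numbers. The step as drawn is `COC(=O)[C:3]1=[C:9](c2cccc(C#N)c2)[C@H:1]2O[C@@H:7]1[CH:6]=[CH:8]2>>COC(=O)[c:3]1[c:9](-c2cccc(C#N)c2)[cH:1]o[cH:7]1.[CH:8]#[CH:6]`. The reactant is a bicyclic cage in which one oxygen atom bridges a six-membered carbon ring. That oxygen joins C1 and C7, and each of these two carbons carries one hydrogen. The ring holds two double bonds, one between C3 and C9 and one between C6 and C8. C3 bears the ester group, and C9 bears a phenyl ring with a cyano group in the meta position. C1-C8 and C7-C6 break, and C6 and C8 leave as acetylene. The atoms C3, C9, C1, C7 and the oxygen remain as the furan ring. In the drawn furan C1-C9 and C3-C7 rise to double bonds, while C9-C3 drops to a single bond, and the link between C6 and C8 becomes the triple bond of acetylene.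

As drawn, from left to right, this step is a retro-Diels-Alder loss of an alkyne from a 7-oxanorbornadiene to a furan.

The forecaster reasoned that gaining the furan ring would drive the step. It argued that the formation of acetylene, a small fragment of high energy, would pull against that gain. The forecaster reasoned that two strong carbon-carbon sigma bonds would have to stretch a good way before the new ring brought any benefit. It expected the ester group and the cyanophenyl group to stabilize the new ring system and to ease the barrier slightly. The forecaster assumed that neither group would change the mechanism. From these points the forecaster inferred a figure for the barrier. The forecaster reasoned that the cage would make C1-C8 and C7-C6 nearly equivalent. It expected both to stretch into the range typical of pericyclic cleavage, and it guessed a length for each. The net energy change was expected to be neither strongly exothermic nor strongly endothermic, so the transition state should sit roughly midway along the path.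

What do the breaking bonds look like in the computed structures? The optimised cage has C1-C8 measuring 1.55 Å at the reactant end of the path and C7-C6 measuring 1.55 Å. The path runs in one stage. On this path the saddle point has C1-C8 measuring 2.23 Å at the transition state; the forecast of 2.18 Å for C1-C8 came out 0.05 Å too short, which counts as a hit. The other breaking bond shows C7-C6 measuring 2.08 Å. The forecast of 2.22 Å for C7-C6 came out 0.14 Å too long, which counts as a hit. C7-C6 at the transition state, 2.08 Å, is shorter than C1-C8, 2.23 Å.

The bonding at this point comes next. By bond order is meant the Wiberg bond order in the IAO basis, by charge the IAO charge, at B3LYP-D3(BJ)/def2-SVP. The optimised saddle point has a C1-C8 bond order of 0.36 at the transition state and a C7-C6 bond order of 0.42. Within the ring that becomes the furan stand a C1-C9 bond order of 1.30, a C3-C7 bond order of 1.25 and a C9-C3 bond order of 1.42. The leaving fragment has a C6-C8 bond order of 2.49. For the two carbons of that fragment, the cage has C6 with a charge of -0.15 e at the reactant end of the path and C8 with a charge of -0.16 e. The saddle point has C6 with a charge of -0.21 e at the transition state and C8 with a charge of -0.21 e.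

How far has each breaking bond come at that point? C1-C8 has made 63% of its change in bond order, and C7-C6 has made 57% of its change in bond order. The two breaking bonds have made 60% of their change in bond order on average. The blind forecast that the transition state would be central holds: this is a central transition state.

And what of the energy? Energies are given in electronic energy at ωB97M-V/def2-TZVP//B3LYP-D3(BJ)/def2-SVP in the gas phase, unless something else is named, and a barrier is counted from the minimum at the reactant end of the path. The calculation gives a reaction energy of 13.0 kcal/mol in electronic energy between the minima at the two ends of the path at ωB97M-V/def2-TZVP//B3LYP-D3(BJ)/def2-SVP in the gas phase. Going from the gas phase to the SMD (solvation model based on density) continuum model of toluene at B3LYP-D3(BJ)/def2-SVP, in electronic energy, raises the barrier, counted from the reactant at its lowest located minimum, by 1.2 kcal/mol. Going from the gas phase to the SMD (solvation model based on density) continuum model of acetonitrile at B3LYP-D3(BJ)/def2-SVP, in electronic energy, moves the barrier, counted from the reactant at its lowest located minimum, by 1.0 kcal/mol, which counts as about the same. Across the functionals and basis sets, the barrier in electronic energy above the minimum at the reactant end of the path in the gas phase, always with the saddle point and the minima on both sides as optimised at B3LYP-D3(BJ)/def2-SVP, comes to 37.4 kcal/mol at B3LYP-D3(BJ)/def2-SVP, 39.3 kcal/mol at B3LYP-D3(BJ)/6-31G(d), 40.9 kcal/mol at M06-2X/6-31G(d), 43.4 kcal/mol at ωB97X-D/def2-SVP and 41.2 kcal/mol at ωB97M-V/def2-TZVP. The blind forecast of 34.0 kcal/mol for the barrier in electronic energy above the minimum at the reactant end of the path at ωB97M-V/def2-TZVP//B3LYP-D3(BJ)/def2-SVP in the gas phase came out 7.2 kcal/mol too low.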